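Bonds to keep straight in `C[C:1](C)=[C:7]=O.C[C:5]#[C:4]C#N>>C[C:1]1(C)[C:7](=O)[C:4](C#N)=[C:5]1C`: C1-C5 and C7-C4 are the two that form, and no bond breaks outright. C1-C7 drops to a single bond, and C4-C5 goes from the triple bond of the alkyne to the double bond of the ring.

Now the partners, labels on. `C[C:1](C)=[C:7]=O` is the ketene: C1 is double-bonded to C7, and C7 is double-bonded to oxygen. `C[C:5]#[C:4]C#N` is the alkyne: C5 is triple-bonded to C4. The product is `C[C:1]1(C)[C:7](=O)[C:4](C#N)=[C:5]1C`, and its ring has four members, all carbon.

The step drawn here, read from left to right, is a [2+2] cycloaddition of a ketene with an alkyne to a cyclobutenone.

Note to self: go through the reacting atoms one at a time, as drawn. C1 is the end carbon of the ketene. It carries two methyl groups and keeps both, so in the product it is a quaternary ring carbon, bonded to two methyl carbons, C7 and C5. C7 is the middle carbon of the ketene. It carries oxygen and nothing else beyond C1, and in the product it is the ketone carbon of the ring, bonded to C1, C4 and oxygen. C4 is the alkyne carbon that bears the cyano group. C5 is the alkyne carbon that bears a methyl group. Both groups stay where they are, so the cyano group ends up on the ring carbon next to the ketone carbon, and the methyl group of C5 ends up on the ring carbon next to C1.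

Going round the ring of the product: C1, C7, C4, C5, and back to C1. The double bond of the ring is C4-C5, and C7 is bonded directly to C4, so the ketone carbon is attached to one end of that double bond. The carbon-oxygen double bond and the carbon-nitrogen triple bond of the cyano group are drawn the same on both sides of the arrow. No hydrogen stands on any of the reacting carbons. Tally of what they bear: two methyl groups on C1, oxygen on C7, the cyano group on C4, one methyl group on C5.

At B3LYP-D3(BJ)/def2-SVP in the gas phase: electronic energies, counted from the complex of the two partners; a bond's progress is the share made of its change in Wiberg bond order between the path's two ends. 31.8 kcal/mol is the barrier, -39.0 kcal/mol the reaction energy. The saddle point has C1-C5 at 2.72 Å (bond order 0.19) and C7-C4 at 1.76 Å (bond order 0.53). 37%: so far, on the mean, the two forming bonds have come at the saddle point; over 39 steps of the class, computed alike, the median is 42%, and the middle eight tenths run from 29% to 46%: this step lies inside that span. Halved at the median of their reaction energies, -40.0 kcal/mol, these steps show a median of 36% at the saddle points of the more downhill half and of 45% in the other half: in this class the bonds have come less far at the saddle points of the more downhill steps; this step is of the less downhill half. Three classes, computed alike and ordered by their median reaction energies, each with that median and, behind it, the median of how far the bonds have come at its saddle points: this step's own class, 39 steps: -40.0 kcal/mol, 42%; 153 steps of the kind a hetero-Diels-Alder reaction of a heterodiene with an alkene: -28.7 kcal/mol, 36%; 198 steps of the kind a retro-Diels-Alder loss of an alkyne from a 7-oxanorbornadiene to a furan: +11.1 kcal/mol, 60%. In 0 of every 100 steps of this step's class the bond that stands in C1-C5's place is further along at the saddle point than the one in C7-C4's, in 97 the other way round; in 3 the two are level or no call can be made; in this step C7-C4 is the further along. Within 13 points of the median of this step's class: there lie eight of ten or more of its steps, and so much a next step of the class has to allow for; less far the more downhill that next step is.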